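My first look is the forecaster's first look: `[CH2:3](CCC[N:7]([C@@H](c1ccccc1)C)Cc1scc(n1)-c1ccccc1)[Br:5]>>c1ccc(cc1)[C@@H](C)[N+:7]1([CH2:3]CCC1)Cc1scc(-c2ccccc2)n1.[Br-:5]`. The forecaster thought first of the charges. It reasoned that a neutral molecule giving a cation and an anion should have a hard time. I stop and name the step. As drawn, the step is a cyclisation in which an amine displaces bromide from its own chain.

I read the left side. N7 carries three carbon groups. One of them is a chain of four carbons, and C3 is the carbon bearing Br5. N7-C3 forms. C3-Br5 breaks. On the right side, N7 is a ring atom with a formal positive charge, and the bromine stands alone as bromide.

Back to the forecaster. It expected bromide to be a good leaving group. The forecaster argued that the departing anion would stay close and that its attraction would help. The forecaster expected the phenyl and thiazole rings to absorb some charge. It thought the five-membered ring would cost little entropy. The tether should hold the nitrogen near its target.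

Then the other side. The forecaster reasoned that the two large groups on the nitrogen would get in the way. It thought the thiazole ring would make the nitrogen slightly less basic. The short tether should bend the attack away from a straight line. The forecaster judged these effects and fixed one figure for the barrier. It pictured a late transition state with separated charges. It expected C3-Br5 to be strongly stretched there and N7-C3 to be fairly well formed.

Now I turn to the calculation. Behind both geometries and energies stands the neural network potential OrbMol v2. One convention for all that comes: counting starts at the minimum at the start of the path, in gas-phase free energy (low modes treated after Grimme, 298 K, 1 atm), except where stated.

How high is the climb? The step costs a barrier of 32.6 kcal/mol. The blind forecast of 24.5 kcal/mol for the barrier lies 8.1 kcal/mol under the calculated value. The balance of the step is a reaction energy of 15.2 kcal/mol from one end of the path to the other, where the products remain together as an ion pair. The path was traced from a single initial conformer.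

Now the bonds. The bond orders are Wiberg values, from GFN2-xTB. The saddle point carries a bond order of 0.37 for N7-C3 in the transition state beside a bond order of 0.50 for C3-Br5.

I take the new bond. The saddle point has N7-C3 at 2.00 Å at the saddle point. The forecast of 2.08 Å for N7-C3 is 0.08 Å longer than the calculated value. The product shows N7-C3 of length 1.53 Å at the path's end.

I take the breaking bond. The reactant has C3-Br5 at 1.95 Å at the path's start. The saddle point has C3-Br5 measuring 2.57 Å in the transition state. The forecast of 2.60 Å for C3-Br5 is 0.03 Å longer than the calculated value. The potential imitates ωB97M-V in def2-TZVPD. The uphill reaction energy belongs to the gas phase. A polar solvent stabilises the ammonium and bromide ions, and there such a ring closure runs downhill.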